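The bonds to be made and broken are read from `CC(=O)[C:9]1=[CH:2][CH:4]=[C:8](C)[CH2:7][S:5](=O)(=O)[CH2:3]1>>CC(=O)[C:9](/[CH:2]=[CH:4]\[C:8](C)=[CH2:7])=[CH2:3].O=[S:5]=O`. C7-S5 and C3-S5 break, and no new link forms between atoms that were apart.

The step drawn here, read from left to right, is a cheletropic loss of sulfur dioxide from a 2,7-dihydrothiepine 1,1-dioxide to a hexa-1,3,5-triene whose middle double bond is cis along the chain.

What does the reactant hold at its reacting atoms? It is a seven-membered ring of C9, C2, C4, C8, C7, S5 and C3. S5 bears two oxygens and is bonded to the two methylene carbons, C7 and C3. C2-C9 and C8-C4 are the two ring double bonds, linked by the single bond C4-C2. C9 carries an acetyl group and stands next to C3; C8 carries a methyl group and stands next to C7.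

What is new once S5 has left as `O=S=O`? C7-C8 rises to a double bond, C4-C2 rises to a double bond, and C9-C3 rises to a double bond. C8-C4 drops to a single bond, and C2-C9 drops to a single bond. The open chain is `[CH2:7]=[C:8](C)/[CH:4]=[CH:2]\[C:9](=[CH2:3])C(C)=O`, with C7 and C3 as its two methylene ends.

The geometries come from B3LYP-D3(BJ)/def2-SVP; the barriers, electronic energies in the gas phase, count from the reactant at its lowest located minimum. Between B3LYP-D3(BJ)/def2-SVP and B3LYP-D3(BJ)/def2-TZVP this step's barrier moves by +4.2 kcal/mol: from 23.2 kcal/mol to 27.4 kcal/mol. For that change the class's median is +4.9 kcal/mol over 137 steps computed alike; eight of ten lie between +4.3 kcal/mol and +5.3 kcal/mol; this step lies under the lower end of that span. On a next step computed alike the B3LYP-D3(BJ)/def2-SVP barrier and the class's median together estimate the barrier that B3LYP-D3(BJ)/def2-TZVP would give, allowance 0.6 kcal/mol: eight of ten or more of the counted steps lay inside. If nothing is added, this step's barrier at B3LYP-D3(BJ)/def2-SVP is 4.2 kcal/mol off the one at B3LYP-D3(BJ)/def2-TZVP; once the median is added the distance is 0.7 kcal/mol (the sum: 28.1 kcal/mol): outside the allowance. This step belongs to the 137 steps counted. With the geometries unchanged, a better level, ωB97M-V/def2-TZVP, gives this step a barrier of 38.6 kcal/mol.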